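Question: for the ring closure `C=[C:4]=[CH:9][C:3](O)=[N+:7]=[C-:8]C>>C=[C:4]1[C:8](C)=[N:7][C:3](O)=[CH:9]1`, name the bonds that change, follow the reaction along its computed path, and state where the transition state lies and how high the barrier is.

The bond that has to be made is C8-C4; as drawn, no bond is broken outright. Three bonds of the chain adjust with it. C4-C9 drops to a single bond. C3-C9 rises to a double bond. C3-N7 drops to a single bond. The starting material `C=[C:4]=[CH:9][C:3](O)=[N+:7]=[C-:8]C` is an open chain. At one end, C4 is the central carbon of an allene unit and carries a terminal methylene group. At the other end, C8 carries a methyl group and a formal negative charge, and its neighbour N7 carries the formal positive charge. Between the two ends stand C9, which bears one hydrogen, and C3, which bears the hydroxyl group. C8 is linked to N7, N7 to C3, C3 to C9 and C9 to C4, so joining the two ends closes a ring. The product `C=[C:4]1[CH:9]=[C:3](O)[N:7]=[C:8]1C` is a ring of five atoms with no formal charges; the methylene group remains outside the ring on C4, doubly bonded to it, and N7 is still doubly bonded to C8. At the saddle point the reacting atoms form a ring of five atoms.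

Three things are open. How does the separation of C8 and C4 develop along the path? Where on the path does the transition state lie? How high is the barrier?

Two conventions come in front of the numbers. Throughout, bond orders are Wiberg bond orders in the IAO basis. For the energies, what follows is electronic energy at B3LYP-D3(BJ)/def2-SVP in the gas phase wherever nothing else is named, with each barrier counted from the minimum at the reactant end of the path.

The place to start looking is the gap between the two chain ends at the reactant end of the path. In the calculation, 2% into the stretch of the path in which the bonds change, the electronic energy at B3LYP-D3(BJ)/def2-SVP in the gas phase stands at 4.0 kcal/mol above the minimum at the reactant end of the path; C8-C4 is 2.82 Å long (bond order 0.12).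

Next comes the position of the saddle point. On this path, the transition state comes at 18% of the stretch of the path in which the bonds change. Judged by how far the bond changes have come, the transition state is early. The same gap is the thing to inspect there: 18% into the stretch of the path in which the bonds change, the electronic energy at B3LYP-D3(BJ)/def2-SVP in the gas phase stands at 4.9 kcal/mol above the minimum at the reactant end of the path; C8-C4 is 2.61 Å long (bond order 0.19).

How is the remaining change of the new bond spread over the path? According to the computed bond orders, C8-C4 reaches half of its change at 49% of the stretch of the path in which the bonds change. As for intermediates or separate phases, the path runs in one stage.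

Beyond that mark, the quantities to read are again the length and bond order of the ring-closing contact, and the energy relative to the open chain. On the product side, 75% into the stretch of the path in which the bonds change, the electronic energy at B3LYP-D3(BJ)/def2-SVP in the gas phase stands at 28.7 kcal/mol below the minimum at the reactant end of the path; C8-C4 is 1.90 Å long (bond order 0.82).

What remains is the barrier. The geometry level yields a 4.9 kcal/mol barrier in electronic energy above the minimum at the reactant end of the path at B3LYP-D3(BJ)/def2-SVP in the gas phase. The single-point refinement on the same geometries yields a 3.6 kcal/mol barrier in electronic energy above the minimum at the reactant end of the path at ωB97M-V/def2-TZVP//B3LYP-D3(BJ)/def2-SVP in the gas phase.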